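`CC(=O)c1ccc([C@H:1]2[CH:3]=[CH:9][CH2:5][S@:6](=O)[O:7]2)cc1`

C5-S6 and C1-O7 are the two bonds that break in `CC(=O)c1ccc([C@H:1]2[CH:3]=[CH:9][CH2:5][S@:6](=O)[O:7]2)cc1>>CC(=O)c1ccc(/[CH:1]=[CH:3]/[CH:9]=[CH2:5])cc1.O=[S:6]=[O:7]`, and no link joins atoms that were apart in the reactant. The step drawn here, read from left to right, is a retro-hetero-Diels-Alder loss of sulfur dioxide from a sultine to a diene.

The reactant holds a six-membered ring as drawn, made up of C1, C3, C9, C5, S6 and O7. C1 is a stereocentre: it is bonded to O7 and C3, and it carries one hydrogen and a benzene ring. That benzene ring has an acetyl group para to C1. C3 and C9 each carry one hydrogen and share the one carbon-carbon double bond of the ring. C5 is a methylene group between C9 and S6. S6 is a second stereocentre: it is bonded to C5 and O7, and it also holds an oxygen outside the ring by a double bond. O7 bridges S6 and C1.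

With C5-S6 and C1-O7 gone, S6 leaves with O7 and the oxygen outside the ring as sulfur dioxide, and O7-S6 rises to a double bond. The four carbons stay behind as an open chain. C3-C1 rises to a double bond, C5-C9 rises to a double bond, and C9-C3 drops to a single bond. C1 now bears the benzene ring and one hydrogen, and the new double bond at C1 is drawn trans. C5 ends the chain as a terminal methylene group. The stereocentres at C1 and S6 are gone, and the acetyl group stands unchanged on the benzene ring.

Geometries from B3LYP-D3(BJ)/def2-SVP; on them electronic energies in the gas phase, barriers from the reactant at its lowest located minimum. From B3LYP/def2-SVP to B3LYP-D3(BJ)/def2-SVP this step's barrier goes from 15.8 kcal/mol to 15.6 kcal/mol: by -0.2 kcal/mol. For that change the class's median is -0.6 kcal/mol over 78 steps computed alike; eight of ten lie between -2.1 kcal/mol and +0.3 kcal/mol; this step lies inside that span. Add the class's median to a barrier at B3LYP/def2-SVP: in eight of ten or more of these steps the sum lay within 1.5 kcal/mol of the barrier at B3LYP-D3(BJ)/def2-SVP; on a next step of the class allow for as much. For this step the sum is 15.2 kcal/mol and the barrier at B3LYP-D3(BJ)/def2-SVP 15.6 kcal/mol: 0.4 kcal/mol apart, within the allowance.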